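`CC(=O)c1ccc([C@H:8]2[CH:2]=[CH:7][CH2:6][O:1][S@@:9]2=O)cc1`

Two bonds, C8-S9 and C6-O1, have to break in `CC(=O)c1ccc([C@H:8]2[CH:2]=[CH:7][CH2:6][O:1][S@@:9]2=O)cc1>>CC(=O)c1ccc(/[CH:8]=[CH:2]\[CH:7]=[CH2:6])cc1.O=[S:9]=[O:1]`. The step drawn here, read from left to right, is a retro-hetero-Diels-Alder loss of sulfur dioxide from a sultine to a diene.

What is the molecule on the left? The sultine `CC(=O)c1ccc([C@H:8]2[CH:2]=[CH:7][CH2:6][O:1][S@@:9]2=O)cc1` is a six-membered ring of C8, C2, C7, C6, O1 and S9. S9 bears two oxygens: O1 inside the ring and an unlabelled oxygen outside it, held by a double bond. C2 and C7 are joined by the ring's double bond.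

What sits at the reacting atoms? C8 carries one hydrogen and a phenyl ring, and that ring has an acetyl group para to C8. C8 and S9 are both drawn as stereocentres. C6 is a methylene group bonded to O1, and C2 and C7 carry one hydrogen each.

What stands on the right? There are two molecules. One is the diene `[CH2:6]=[CH:7]/[CH:2]=[CH:8]\c1ccc(C(C)=O)cc1`, an open chain of C8, C2, C7 and C6, with the aryl ring on C8 and a methylene end at C6. Its C8-C2 double bond is drawn cis, with the aryl ring and C7 on the same side. The other is sulfur dioxide `O=[S:9]=[O:1]`, in which S9 is bonded to O1 and to the second oxygen.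

Which bonds change their order as drawn? C8-C2 rises to a double bond, and C7-C6 rises to a double bond. C2-C7 drops to a single bond. O1-S9 rises to a double bond.

One set of geometries, optimised at B3LYP-D3(BJ)/def2-SVP, serves both levels; by reaction energy is meant the difference between the separate, relaxed molecules of the two sides; all energies are electronic energies in the gas phase. The reaction energy of this step is 14.0 kcal/mol at B3LYP-D3(BJ)/def2-SVP, 2.8 kcal/mol at B3LYP-D3(BJ)/def2-TZVP; the shift is -11.2 kcal/mol. For this class (326 counted steps), the median shift is -10.8 kcal/mol, with eight of ten between -11.6 kcal/mol and -10.1 kcal/mol; among those counted, this step lies inside that span. For a further step in this class, take 10.8 kcal/mol off the value at B3LYP-D3(BJ)/def2-SVP, and the result estimates its reaction energy at B3LYP-D3(BJ)/def2-TZVP, allowing 0.8 kcal/mol (how far the span above reaches from its median); what the margin covers is the shift's spread among the counted steps, not the error of either level. Applied to this step, the rule turns 14.0 kcal/mol into 3.2 kcal/mol (less 10.8 kcal/mol), against 2.8 kcal/mol at B3LYP-D3(BJ)/def2-TZVP, 0.4 kcal/mol away, inside the margin.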